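Reacting atoms first, straight from the drawing: `[BH3-:6][NH3+:4].C[C:2](c1ccoc1)=[O:9]>>[BH2:6][NH2:4].C[C@H:2](c1ccoc1)[OH:9]`. As drawn, from left to right, this step is a transfer of two hydrogens from an amine borane to a carbonyl group. On the left, the amine borane `[BH3-:6][NH3+:4]` has B6 bonded to N4. B6 carries H6, two further hydrogens and a formal minus charge; N4 carries H4, two further hydrogens and a formal plus charge. The ketone `C[C:2](=[O:9])c1ccoc1` has C2 double-bonded to O9, and C2 also carries a methyl group and a furan ring, attached through a ring carbon with no bond to the ring oxygen. Now the changes, for my own later reference. H6 passes from B6 to C2: B6-H6 breaks and H6-C2 forms. H4 passes from N4 to O9: H4-N4 breaks and H4-O9 forms. C2-O9 drops to a single bond. On the right, the alcohol `C[C@@H:2]([OH:9])c1ccoc1` has four different groups on C2: the methyl group, the furan ring, H6 and O9, which now bears the former H4. It is drawn with a defined configuration at C2. The other product, `[BH2:6][NH2:4]`, has B6 and N4 each with two hydrogens and no formal charge as drawn. A solvent model enters by single points alone, on the geometries optimised in the gas phase; the level is B3LYP-D3(BJ)/def2-SVP throughout, and the kind of energy is electronic; a barrier is counted from the separated molecules. In the gas phase this step's barrier is 3.7 kcal/mol; in a conductor-like polarizable continuum model of acetonitrile it is 14.2 kcal/mol; the shift with the change of medium is +10.5 kcal/mol. With 62 steps of this class counted, the shift of the barrier has +9.6 kcal/mol as its median and +8.3 kcal/mol to +10.7 kcal/mol as the span of eight in ten; this step is one of the counted; it lies within that span. Should a further step of the class come up, to get the barrier in the conductor-like model of acetonitrile, add 9.6 kcal/mol to the one in the gas phase; the margin on that is 1.3 kcal/mol (so far does the span reach from its median); that margin is on the change of medium alone. On the present step 3.7 kcal/mol plus 9.6 kcal/mol comes out at 13.3 kcal/mol; the calculation in the conductor-like model of acetonitrile gives 14.2 kcal/mol, so that 0.9 kcal/mol lies between the two, inside the margin; the barrier in the gas phase, left as it is, lies 10.5 kcal/mol from the value computed in the conductor-like model of acetonitrile.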